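`COC[N:9]=[N+:6]=[N-:5].C[C:3]#[C:8]c1ncco1`

Five atoms form the ring in which the bonds change: N9, N6 and N5 of the azide chain, C8 and C3 of the alkyne. Trust nothing that cannot be read from the drawing, and start there: `COC[N:9]=[N+:6]=[N-:5].C[C:3]#[C:8]c1ncco1>>COC[n:9]1[n:6][n:5][c:8](-c2ncco2)[c:3]1C`. The step drawn here, read from left to right, is a 1,3-dipolar cycloaddition of an azide to an alkyne.

Read the left side atom by atom. N9 carries the methoxymethyl group, N6 stands in the middle of the chain with a formal positive charge, and N5 at the other end of the chain has a formal negative charge. C3 bears a methyl group, C8 bears the oxazole ring through that ring's carbon between oxygen and nitrogen, and C3-C8 is a triple bond. On the right side the same five atoms stand in a new ring, with the methoxymethyl group on N9, the methyl group on C3 and the oxazole ring on C8. Two bonds form: N9-C3 and N5-C8.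

Two matters stay open after that reading: where the transition state lies on the path, and how the two new bonds divide their change in time. Before any number is believed, its terms have to be plain. What follows is electronic energy at B3LYP-D3(BJ)/def2-SVP in the gas phase wherever nothing else is named, with each barrier counted from the complex of the two partners. The bond orders are of Wiberg's kind, in the IAO basis.

Where, then, does the transition state lie? The transition state lies at 31% of the stretch of the path in which the bonds change. The atoms to look at there are N9 and C3, and N5 and C8: at 31% of the stretch of the path in which the bonds change the electronic energy at B3LYP-D3(BJ)/def2-SVP in the gas phase is 21.1 kcal/mol above the complex of the two partners, with N9-C3 at 2.20 Å (bond order 0.27), N5-C8 at 2.23 Å (0.27).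

And how high is that climb? The optimised saddle point carries a barrier in electronic energy above the complex of the two partners at B3LYP-D3(BJ)/def2-SVP in the gas phase that comes to 21.1 kcal/mol. Beside it stands a barrier in electronic energy above the complex of the two partners at ωB97M-V/def2-TZVP//B3LYP-D3(BJ)/def2-SVP in the gas phase that comes to 24.5 kcal/mol.

How much of the change has happened by then? Judged by how far the bond changes have come at the transition state, 21% on average (under 40% early, over 60% late), the transition state is early; the per cent of the stretch says where it lies on the way, which is another measure. Is either new bond ahead of the other at that saddle point? At the transition state, N9-C3 and N5-C8 are about equally far along.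

Do the two new bonds change together, or one after the other? Along the path N5-C8 and N9-C3 change together. Where is each of them midway? N9-C3 is half changed at 57% of the stretch of the path in which the bonds change, and N5-C8 is half changed at 55% of that stretch.

And how close do N9 and C3, and N5 and C8, stand further along the stretch? At 97% of the stretch of the path in which the bonds change the electronic energy at B3LYP-D3(BJ)/def2-SVP in the gas phase is 45.2 kcal/mol below the complex of the two partners, with N9-C3 at 1.46 Å (bond order 1.16), N5-C8 at 1.44 Å (1.20). The point at 97% of that stretch is not the path's end: its energy stands 22.4 kcal/mol above the minimum at the product end of the path. The calculation gives a -67.6 kcal/mol reaction energy in electronic energy between the minima at the two ends of the path at B3LYP-D3(BJ)/def2-SVP in the gas phase.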